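`C[N+:5](=[CH2:1])[CH-:9]/[CH:10]=[C:2](/CC#N)[CH3:3]`

H3-C1 has to form and H3-C3 has to break: the hydrogen H3 passes from the methyl carbon C3 to the methylene carbon C1. The whole step, with its reacting atoms labelled, is `C[N+:5](=[CH2:1])[CH-:9]/[CH:10]=[C:2](/CC#N)[CH3:3]>>C[N:5]([CH3:1])/[CH:9]=[CH:10]\[C:2](CC#N)=[CH2:3]`. As drawn, from left to right, this step is a [1,6] shift of hydrogen from a methyl group, cis to the dipole on the far carbon of the vinyl group, to the methylene end of a vinyl azomethine ylide, giving an N-methyl-1-aminodiene.

Start with the reactant as drawn. N5 bears a formal positive charge and carries three carbons: a methyl group, the methylene carbon C1, joined to it by a double bond, and C9, which bears the formal negative charge. From C9 a chain runs on through C10 to C2, with a double bond between C10 and C2. C2 carries two groups: the methyl carbon C3 and a methylene group that bears the cyano group. The atoms C3, C2, C10, C9, N5 and C1 are linked in that order in one open chain. In the product as drawn, N5 is neutral and C1 is a second methyl group on it. C10-C9 rises to a double bond, C3-C2 rises to a double bond, C2-C10 drops to a single bond and N5-C1 drops to a single bond. The bond orders are of Wiberg's kind, in the IAO basis and the charges are IAO charges.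

Where does the transition state lie on the path? 43% of the stretch of the path in which the bonds change lies before the transition state. Here the level is B3LYP-D3(BJ)/def2-SVP in the gas phase, energies are told in electronic energy and a barrier is measured from the minimum at the reactant end of the path, save where something else is named.

How do the distances from H3 to C1 and to C3 stand there? The point at 43% of the stretch of the path in which the bonds change has an electronic energy at B3LYP-D3(BJ)/def2-SVP in the gas phase of 3.7 kcal/mol above the minimum at the reactant end of the path, with 1.52 Å for H3-C1 (bond order 0.35), 1.27 Å for H3-C3 (0.58).

Is the transition state early or late? Early or late is judged here by the bond orders: on average the two forming and breaking bonds have come 35% of their way at the transition state (early under 40%, late over 60%), which makes it early; the place on the way, in per cent of the stretch, is a second measure. The path runs in one stage.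

How high is the climb from the reactant end? In the calculation it comes out as a barrier of 3.7 kcal/mol at B3LYP-D3(BJ)/def2-SVP in the gas phase, in electronic energy, above the minimum at the reactant end of the path. Beside it stands a barrier of 6.6 kcal/mol at ωB97M-V/def2-TZVP//B3LYP-D3(BJ)/def2-SVP in the gas phase, in electronic energy, above the minimum at the reactant end of the path.

Now H3 on the other side of the transition state. Which of C1 and C3 holds it there? The point at 95% of the stretch of the path in which the bonds change has an electronic energy at B3LYP-D3(BJ)/def2-SVP in the gas phase of 15.4 kcal/mol below the minimum at the reactant end of the path, with 1.11 Å for H3-C1 (bond order 0.88), 1.93 Å for H3-C3 (0.06). At 95% of that stretch the path is not yet at its end: the energy there lies 6.6 kcal/mol above the minimum at the product end of the path. The calculation gives a reaction energy of -22.0 kcal/mol at B3LYP-D3(BJ)/def2-SVP in the gas phase, in electronic energy, between the minima at the two ends of the path.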